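`C[C:8]1=[CH:4][C@@H:6](C)[S:3](=O)(=O)[CH2:9]1`

Start with the bonds. C6-S3 and C9-S3 have to break in `C[C:8]1=[CH:4][C@@H:6](C)[S:3](=O)(=O)[CH2:9]1>>C[C:8](/[CH:4]=[CH:6]/C)=[CH2:9].O=[S:3]=O`. As drawn, from left to right, this step is a cheletropic loss of sulfur dioxide from a 3-sulfolene to a diene.

I read the left side atom by atom. There is a five-membered ring: C8, C4, C6, S3, C9, and back to C8. S3 carries two oxygens, each by a double bond. C8 carries a methyl group and is doubly bonded to C4. C6 carries the other methyl group and one hydrogen, and it is a stereocentre. C9 is a ring methylene, bonded to C8 and S3. So S3 has two carbon neighbours in the ring, C6 and C9, and both links must go. That commits me to two breaks. S3 leaves with its two oxygens as `O=S=O`.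

Now the right side. The four ring carbons stay linked in a row: C9, C8, C4, C6, with the methyl groups still on C8 and C6. That row is the backbone of `[CH2:9]=[C:8](C)/[CH:4]=[CH:6]/C`. I count the carbon-carbon double bonds: the left side has one, the right side has two. C8-C9 rises to a double bond. C6-C4 rises to a double bond. C4-C8 drops to a single bond. No atoms that were apart get joined.

So five bonds are in play, and I have open questions. How high is the top of the path? Where along the path does it lie? Do C6-S3 and C9-S3 change together, or one after the other? Where does the product end stand against the reactant end?

I fix my terms now. The level is B3LYP-D3(BJ)/def2-SVP in the gas phase and the energies are given in electronic energy, unless something else is named; a barrier is counted from the minimum at the reactant end of the path. The bond orders are of Wiberg's kind, in the IAO basis.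

I pick a point on the climb, and I watch the two bonds at S3. In the calculation, 26% into the stretch of the path in which the bonds change, the electronic energy at B3LYP-D3(BJ)/def2-SVP in the gas phase stands at 12.4 kcal/mol above the minimum at the reactant end of the path; C6-S3 is 2.08 Å long (bond order 0.57), C9-S3 is 1.88 Å long (0.69).

Next I want the top of the path. Its height comes first. The calculation gives a 19.8 kcal/mol barrier in electronic energy above the minimum at the reactant end of the path at B3LYP-D3(BJ)/def2-SVP in the gas phase. Beside it stands a 33.1 kcal/mol barrier in electronic energy above the minimum at the reactant end of the path at ωB97M-V/def2-TZVP//B3LYP-D3(BJ)/def2-SVP in the gas phase.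

Now its place. Where on the stretch of changing bonds do I stand at that top? The transition state comes at 57% of the stretch of the path in which the bonds change. Judged by how far the bond changes have come, the transition state is central.

Now the two bonds at S3. Is this one event or two, and how do the two bonds stand against each other? Along the path the bonds change in one stage. I take each bond in turn. C6-S3 reaches half of its change at 48% of the stretch of the path in which the bonds change, and C9-S3 reaches half of its change at 61% of that stretch. One comparison remains for the top. At the transition state, C9-S3 is less advanced than C6-S3.

I look again at S3 and the carbons C6 and C9, on the other side of the top. The calculation finds that 97% into the stretch of the path in which the bonds change, the electronic energy at B3LYP-D3(BJ)/def2-SVP in the gas phase stands at 10.0 kcal/mol above the minimum at the reactant end of the path; C6-S3 is 2.85 Å long (bond order 0.05), C9-S3 is 2.70 Å long (0.10). At 97% of that stretch the path is not yet at its end: the energy there lies 7.5 kcal/mol above the minimum at the product end of the path. The step comes with a reaction energy of 2.5 kcal/mol in electronic energy between the minima at the two ends of the path at B3LYP-D3(BJ)/def2-SVP in the gas phase. On the same geometries the more reliable ωB97M-V/def2-TZVP gives this step a reaction energy of +15.1 kcal/mol.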